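Let us look at what we have on the board: `CC[N+:3](=[CH2:1])[O-:8].Clc1cccc([C:7]#[CH:9])c1>>CC[N:3]1[CH2:1][CH:9]=[C:7](c2cccc(Cl)c2)[O:8]1`. On one side stands `[CH2:1]=[N+:3]([O-:8])CC`, with an ethyl group on N3, a methylene end at C1 and the oxygen O8 on the same nitrogen. On the other side stands the alkyne `[CH:9]#[C:7]c1cccc(Cl)c1`, whose C9 carries a hydrogen and whose C7 carries the 3-chlorophenyl group. Two bonds form, C1-C9 and O8-C7, and the product holds a ring of five atoms.

Now we make one change, and the second reaction is `CC[N+:3](=[CH2:1])[O-:8].FC(F)[C:7]#[CH:9]>>CC[N:3]1[CH2:1][CH:9]=[C:7](C(F)F)[O:8]1`. The 3-chlorophenyl group on C7 gives way to a difluoromethyl group, and everything else stays as drawn. The group we changed sits directly on an atom that gains a bond, and C9, the neighbour of C7, gains the other one.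

That leaves us with three questions. How high is the barrier in each member? What does each of the two new bonds look like at the transition state? Where does the step end?

Let us agree on a convention: unless something else is named, barriers are counted from the separated molecules and given in electronic energy, in the gas phase, at ωB97M-V/def2-TZVP//B3LYP-D3(BJ)/def2-SVP. In the calculation, going from the difluoromethyl member to the 3-chlorophenyl member raises the barrier in electronic energy above the separated molecules at ωB97M-V/def2-TZVP//B3LYP-D3(BJ)/def2-SVP in the gas phase by 3.8 kcal/mol, from 8.7 kcal/mol to 12.5 kcal/mol.

Now to each transition state, where the reacting atoms form a ring of five atoms. We begin with O8-C7, the new bond at the carbon that carries the changed group. In the optimised structures, O8-C7 at the transition state of the difluoromethyl member, 2.12 Å, is shorter than that bond at the transition state of the 3-chlorophenyl member, 2.29 Å. Across the alkyne at C9, C1-C9 at the transition state of the 3-chlorophenyl member, 2.09 Å, is shorter than that bond at the transition state of the difluoromethyl member, 2.17 Å.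

Lengths are one view of the two bonds. Bond orders are another, and by bond order is meant the Wiberg bond order in the IAO basis, at B3LYP-D3(BJ)/def2-SVP. How much of their change have the forming bonds made at this point? The mean share of their change in bond order that the two forming bonds have made at the transition state of the difluoromethyl member, 31%, and that at the transition state of the 3-chlorophenyl member, 31%, are about the same. How evenly do the two bonds share it? The synchronicity at the transition state of the difluoromethyl member, 0.88, is larger than that at the transition state of the 3-chlorophenyl member, 0.73. Inside the 3-chlorophenyl member, C1-C9 is further along than O8-C7 at the transition state of the 3-chlorophenyl member. Where does each saddle point stand on the path? The transition state is early in both members.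

Now the other end of the step, the ring as drawn: in the calculation, the reaction energy in electronic energy between the separate, relaxed molecules of the two sides at ωB97M-V/def2-TZVP//B3LYP-D3(BJ)/def2-SVP in the gas phase for the difluoromethyl member, -53.5 kcal/mol, is lower than that for the 3-chlorophenyl member, -51.0 kcal/mol. Back to the barriers: computed, the barrier in electronic energy above the separated molecules at B3LYP-D3(BJ)/def2-SVP in the gas phase for the difluoromethyl member, 3.1 kcal/mol, is lower than that for the 3-chlorophenyl member, 6.5 kcal/mol.

Does the O8-C7 distance at the transition state go along with the barrier in this pair?

In this pair the lower barrier in electronic energy above the separated molecules at ωB97M-V/def2-TZVP//B3LYP-D3(BJ)/def2-SVP in the gas phase goes with the shorter O8-C7 distance at the transition state.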